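`[H]/N=[C:7](/C)[N:3](C)O.C[CH2:2]C`

What has to be made and broken among C2, C7, N3 and H2? Read it off the reaction: `[H]/N=[C:7](/C)[N:3](C)O.C[CH2:2]C>>[H]/N=[C:7](/C)[CH:2](C)C.C[NH:3]O`. The class of this step gathers steps that start from two molecules, drawn from a public data set and recomputed at one level, in each of which, as here, a carbon-carbon bond forms, a hydrogen-nitrogen bond forms, a carbon-hydrogen bond breaks and a carbon-nitrogen bond breaks. In the steps of one class the same bonds change and the same ones share an atom; the members have at most 10 non-hydrogen atoms.

By label, C2-C7 and H2-N3 are the new bonds, and C2-H2 and N3-C7 are the bonds that are lost. What are the two molecules you start from? Neither carries a formal charge. In the one on the left, C7 bears a methyl group, a double bond to a nitrogen with one hydrogen on it, and a single bond to N3. N3 bears a methyl group and a hydroxyl group. The partner is propane, and C2 is its middle carbon, with two methyl groups, H2 and one further hydrogen. Where do the changes lie? Each broken bond lies inside one molecule, and each new bond joins an atom of one molecule to an atom of the other. At the saddle point, C2, C7, N3 and H2 form a ring of four atoms. And what do you get? Two molecules again: in one product C7 now bears C2 as the centre of an isopropyl group, and in the other, methylhydroxylamine, N3 now bears the former H2.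

In this class two molecules meet at the saddle point; its barriers here are measured from the separated molecules, at B3LYP-D3(BJ)/def2-SVP, gas phase, on that level's own geometries and harmonic frequencies. The zero-point energy is the vibrational energy left at absolute zero; the saddle point's share less the starting point's is added to the electronic barrier. For this step the calculation gives 80.2 kcal/mol in electronic energy and 77.5 kcal/mol with zero-point energy: its correction is -2.7 kcal/mol. -1.6 kcal/mol is the median correction over 130 of the class's steps, and -2.6 kcal/mol to -0.4 kcal/mol holds four in five of them; the step told here lies under that range. An estimate for a further step of the class: its electronic barrier with 1.6 kcal/mol taken off, give or take 1.2 kcal/mol; at least four counted steps in five bear that out. For this step the median correction gives 78.6 kcal/mol, the computed barrier 77.5 kcal/mol: a gap of 1.1 kcal/mol, inside the margin; the margin is the longer of that range's two sides from the median, so a step beyond the end nearer the median can still lie inside it.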